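In `C[C:4]1=[CH:3][CH:8]=[C:7](C2OCCO2)[CH2:9][CH2:6]1.[CH:13]#[CH:10]>>C[c:4]1[cH:3][cH:8][c:7](C2OCCO2)[cH:9][cH:6]1.[CH2:13]=[CH2:10]` you have two bonds to make, H9-C13 and H6-C10, and two to break, H9-C9 and C6-H6. Where do those hydrogens sit? C9 and C6 are neighbours in the ring, and each carries the hydrogen it has to give up: H9 on C9, H6 on C6. C13 and C10 are the two carbons of the alkyne, and each of them receives one hydrogen. The triple bond C13-C10 ends as a double bond on the right, and C9-C6 gains double-bond character as the ring takes its product form. The methyl group on C4 and the ring with two oxygens on C7 stay as drawn.

The step drawn here, read from left to right, is a transfer of two hydrogens from a cyclohexadiene to an alkyne, drawn as one step.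

So how high is the pass? And when you say "the barrier", which number do you mean: which kind of energy, and counted from where? You need a convention before you can quote anything. Take this one: what follows is electronic energy at ωB97M-V/def2-TZVP on geometries from B3LYP-D3(BJ)/def2-SVP in the gas phase, with each barrier counted from the separated molecules, wherever nothing else is named. For this saddle point the calculation gives a 32.7 kcal/mol barrier at ωB97M-V/def2-TZVP//B3LYP-D3(BJ)/def2-SVP in the gas phase, in electronic energy, above the separated molecules.

Now walk through the kinds of energy, one at a time. Zero-point energy is the energy a molecule keeps in its vibrations even in their lowest state. Include it and you arrive at a 30.1 kcal/mol barrier at ωB97M-V/def2-TZVP//B3LYP-D3(BJ)/def2-SVP in the gas phase, in electronic energy with zero-point energy, above the separated molecules. Go on to enthalpy, and the figure is a 29.2 kcal/mol barrier at ωB97M-V/def2-TZVP//B3LYP-D3(BJ)/def2-SVP in the gas phase, in enthalpy, above the separated molecules. What about free energy? Here you meet a 39.9 kcal/mol barrier at ωB97M-V/def2-TZVP//B3LYP-D3(BJ)/def2-SVP in the gas phase, in free energy (harmonic, 1 atm), above the separated molecules. The treatment of the low modes is the next choice, and it brings a 40.3 kcal/mol barrier at ωB97M-V/def2-TZVP//B3LYP-D3(BJ)/def2-SVP in the gas phase, in free energy (low modes after Grimme, 1 atm), above the separated molecules. Then comes the standard state, which leads to a 38.0 kcal/mol barrier at ωB97M-V/def2-TZVP//B3LYP-D3(BJ)/def2-SVP in the gas phase, in free energy (harmonic, 1 M), above the separated molecules. Make both choices at once and you have a 38.4 kcal/mol barrier at ωB97M-V/def2-TZVP//B3LYP-D3(BJ)/def2-SVP in the gas phase, in free energy (low modes after Grimme, 1 M), above the separated molecules.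

Now move the zero. So far you have counted from the separated molecules. The two partners also form a complex, and that minimum at the reactant end of the path is a starting point of its own. Counted from there, the saddle point lies at a 36.8 kcal/mol barrier at ωB97M-V/def2-TZVP//B3LYP-D3(BJ)/def2-SVP in the gas phase, in electronic energy, above the complex of the two partners. For free energy, the same starting point brings a 35.5 kcal/mol barrier at ωB97M-V/def2-TZVP//B3LYP-D3(BJ)/def2-SVP in the gas phase, in free energy (harmonic, 1 atm), above the complex of the two partners.

How far apart do the two zeros lie? Counted from the complex of the two partners the barrier in electronic energy at B3LYP-D3(BJ)/def2-SVP in the gas phase is 6.3 kcal/mol higher than counted from the separated molecules. Keep basis-set superposition in mind: with a double-zeta basis, partners that sit close use each other's basis functions, so the complex and the saddle point both come out a few kcal/mol too low relative to the separated molecules.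

Where does the step lead? The step has a -51.3 kcal/mol reaction energy at B3LYP-D3(BJ)/def2-SVP in the gas phase, in electronic energy, between the minima at the two ends of the path. It also shows a -47.2 kcal/mol reaction energy at ωB97M-V/def2-TZVP//B3LYP-D3(BJ)/def2-SVP in the gas phase, in electronic energy, between the minima at the two ends of the path.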